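Start with the bonds to be made and broken, using the labels of `CC(C)(C)O[C:1](C)(C)[C:2](=O)[N:7]=[N+:3]=[N-:9]>>CC(C)(C)O[C:1](C)(C)[N:7]=[C:2]=O.[N:3]#[N:9]`. As drawn, from left to right, this step is a Curtius rearrangement.

Note to self, bond by bond: C1-N7 forms, C1-C2 breaks, N7-N3 breaks. The left side is one molecule, `CC(C)(C)O[C:1](C)(C)[C:2](=O)[N:7]=[N+:3]=[N-:9]`, an acyl azide. C2 is its carbonyl carbon, and it is bonded to C1 and to N7. C1 carries two methyl groups and a tert-butoxy group, and its fourth bond runs to C2. N7 is the azide nitrogen on C2, drawn double to N3. N3 has the formal plus charge and is drawn double to N9, which has the formal minus charge.

The right side is two molecules: `CC(C)(C)O[C:1](C)(C)[N:7]=[C:2]=O`, an isocyanate, and `[N:3]#[N:9]`, dinitrogen. Of the three azide nitrogens, N7 stays with the carbon fragment, while N3 and N9 make up the separate dinitrogen molecule. In the isocyanate, C1 is bonded directly to N7, and C2 no longer has a bond to any carbon. C2-N7, drawn single on the left, rises to a double bond, and C2 is the isocyanate carbon. N3-N9 is drawn triple on the right, and the formal charges on N3 and N9 are gone.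

For both reaction energies the reactant side's energy is taken off the product side's: a difference between the separate, relaxed molecules of the two sides; the class is one in which one molecule becomes two; energies, geometries and harmonic frequencies alike come from B3LYP-D3(BJ)/def2-SVP, gas phase; each species counts as an ideal gas at 1 atm, 298.15 K. For this step the calculation gives a reaction energy of -49.2 kcal/mol in electronic energy and of -61.7 kcal/mol in free energy: its correction is -12.5 kcal/mol. -11.0 kcal/mol is the entropy term by itself: splitting one molecule into two trades vibration for translation and rotation; the remaining -1.5 kcal/mol of the correction comes from zero-point energy and thermal enthalpy. Class aside, over 8,144 computed steps in which one molecule becomes two, none larger than 24 non-hydrogen atoms, -15.1 kcal/mol is the median correction, and from -17.1 kcal/mol to -13.3 kcal/mol lie four in five; for a similar step of a class not counted here: take 15.1 kcal/mol off its electronic reaction energy; margin 2.0 kcal/mol. The margin is too narrow for some kinds of splitting, though, which take off about 18 kcal/mol. Within the class, over 224 counted steps, the correction has its median at -12.7 kcal/mol; -13.3 kcal/mol to -12.0 kcal/mol holds four of five; this step lies inside that range. For a further step of the class: take 12.7 kcal/mol off its electronic reaction energy to obtain the one in free energy; margin 0.7 kcal/mol, as far as that range reaches from the median; what the margin covers is the correction's spread, not the error of a reaction energy. Worked on this step, the rule by the count of molecules gives -64.3 kcal/mol; computed: -61.7 kcal/mol; 2.6 kcal/mol apart, outside the count's margin of 2.0 kcal/mol. The class's rule yields -49.2 kcal/mol less 12.7 kcal/mol, that is -61.9 kcal/mol, and leaves 0.2 kcal/mol to the computed -61.7 kcal/mol: inside the class's margin of 0.7 kcal/mol; here the class's rule comes nearer. This step's electronic reaction energy is better taken from ωB97M-V/def2-TZVP, which on the same geometries gives -58.8 kcal/mol.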